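Notes on one shift, with the structures as drawn: `[H]/[N:1]=[C:7](/[C:5](C)=[CH:8]/C)[NH:3]N>>C[CH:8]([C:5](C)=[C:7]=[NH:1])[NH:3]N`. On the left, C7 carries three neighbours: N1 through a double bond, and N3 and C5 through single bonds. N1 bears one hydrogen. N3 bears one hydrogen and a terminal amino group, so a hydrazinyl group sits on C7. Next door, C5 bears a methyl group and is double-bonded to C8, and C8 bears one hydrogen and a methyl group. The molecule is an open chain with no ring in it. The steps of its class are taken from two public data sets and computed anew: those in which the same pattern of bonds between the same elements forms, breaks and changes in order.

Reading across to the right side, the hydrazinyl group changes carbon: it leaves C7 and ends up on C8, at the far end of the three-carbon stretch C7, C5, C8. N3 is the atom that makes the change. N3-C7 breaks and N3-C8 forms in the same step. C5-C8 drops to a single bond, and C7-C5 rises to a double bond. C7-N1 is drawn double on both sides. No hydrogen changes atom, and the terminal amino nitrogen and both methyl groups stay on the atoms that bore them. At the saddle point N3, C7, C5 and C8 form a ring of four atoms, and N1 lies outside that ring, so the changing C7-N1 bond lies outside it too.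

The product is a ketenimine: C7 now bears two neighbours, C5 and N1, each by a double bond, and N1 keeps its hydrogen. C8 is a saturated carbon bearing N3, a hydrogen, a methyl group and C5.

Both barriers are electronic energies in the gas phase, counted from the minimum at the reactant end of the path, on geometries from B3LYP-D3(BJ)/def2-SVP. From B3LYP/def2-SVP to B3LYP-D3(BJ)/def2-SVP this step's barrier goes from 62.6 kcal/mol to 62.5 kcal/mol: by -0.1 kcal/mol. Its class, 181 steps computed alike, has a median of -0.4 kcal/mol for that change, with eight of ten from -1.1 kcal/mol to +0.1 kcal/mol: this step lies inside that span. A small median move, -0.4 kcal/mol: what counts on a next step of this class computed alike is the allowance, 0.7 kcal/mol around the barrier at B3LYP/def2-SVP with the median added: it held in eight of ten or more of these steps. On this step itself 62.6 kcal/mol with the median added gives 62.2 kcal/mol, 0.3 kcal/mol from the 62.5 kcal/mol at B3LYP-D3(BJ)/def2-SVP: within that allowance; with nothing added the two barriers lie 0.1 kcal/mol apart; this step is one of the 181 steps counted.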